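Bonds to make and break, by their labels on the drawing `C[C@@H:8](c1ccc(F)cc1)[CH2:7][O:2][CH:5]=[O:6]>>C[C:8](c1ccc(F)cc1)=[CH2:7].[O:2]=[CH:5][OH:6]`: H8-O6 forms, H8-C8 breaks, C7-O2 breaks. As drawn, from left to right, this step is an ester pyrolysis (syn elimination of an acid from a carboxylic or carbonic ester). On the left stands one molecule, `C[C@H:8]([CH2:7][O:2][CH:5]=[O:6])c1ccc(F)cc1`, the formate ester of a primary alcohol: O2 is the ester's link oxygen, joined to C7 on the alcohol side and to the formyl carbon C5, and O6 is the carbonyl oxygen on C5. On the right stand two molecules: `[CH2:7]=[C:8](C)c1ccc(F)cc1`, an alkene bearing a para-fluorophenyl ring, and `[O:2]=[CH:5][OH:6]`, formic acid. H8 starts on C8, a benzylic carbon that also carries the methyl group and the para-fluorophenyl ring, and ends on O6 as the hydroxyl hydrogen of the acid. C7 is a methylene carbon, and with C7-O2 gone it is the methylene end of the alkene. C8-C7 rises to a double bond. On the acid side, O2-C5 rises to a double bond and C5-O6 drops to a single bond, which makes the ester's link oxygen O2 the carbonyl oxygen of the acid and the ester's carbonyl oxygen O6 its hydroxyl oxygen. Six atoms take part: H8, C8, C7, O2, C5 and O6; linked up through the new H8-O6 bond, they make a ring of six. C8 is a stereocentre in the ester as drawn; in the alkene it is a trigonal carbon and that stereocentre is gone. In this class one molecule becomes two; the geometries, the harmonic frequencies and the energies all come from one level, B3LYP-D3(BJ)/def2-SVP in the gas phase; each reaction energy is the difference between the separate, relaxed molecules of the two sides: what the product side has, less what the reactant side has; 298.15 K, every species an ideal gas at 1 atm. This step's reaction energy: 16.5 kcal/mol in electronic energy, 2.0 kcal/mol in free energy; the correction is -14.5 kcal/mol. -11.9 kcal/mol is the entropy term by itself: splitting one molecule into two trades vibration for translation and rotation; the remaining -2.6 kcal/mol of the correction comes from zero-point energy and thermal enthalpy. Whatever the class, over 8,144 computed steps in which one molecule becomes two, the largest with 24 non-hydrogen atoms, the middle one of the corrections is -15.1 kcal/mol; four in five stay between -17.1 kcal/mol and -13.3 kcal/mol; where no class is known, take 15.1 kcal/mol off the electronic reaction energy and keep a margin of 2.0 kcal/mol. The margin is too narrow for some kinds of splitting, though, which take off about 18 kcal/mol. The 226 steps counted for this class have their median correction at -14.9 kcal/mol, and four in five of the corrections lie between -15.9 kcal/mol and -14.0 kcal/mol; this step lies inside that range. The reaction energy in free energy of a further step of this class is estimated by its electronic reaction energy less 14.9 kcal/mol, the margin being 1.0 kcal/mol, as far as that range reaches from the median; it is the correction's spread that the margin measures: how accurate the reaction energy is at this level is another matter. On this step the coarser rule gives 1.4 kcal/mol against 2.0 kcal/mol computed: 0.6 kcal/mol apart, inside the coarser rule's margin of 2.0 kcal/mol. With the class known, 16.5 kcal/mol less 14.9 kcal/mol comes to 1.6 kcal/mol, which leaves 0.4 kcal/mol to the computed 2.0 kcal/mol, inside the class's margin of 1.0 kcal/mol; of the two the class's rule lands nearer.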